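Start with the groups on and next to the reacting atoms in `C[Si](C)(C)C[C@@H:3]1[C:8](C)=[C:6](C)[C:1]1=O>>C[Si](C)(C)C/[CH:3]=[C:8](\C)[C:6](C)=[C:1]=O`. The step drawn here, read from left to right, is an electrocyclic ring opening of a cyclobutenone to a vinylketene.

What do you see on the left? A four-membered ring of carbons, running C1, C3, C8, C6 and back to C1. C1 is the ring's carbonyl carbon: it carries a double bond to oxygen, and its two ring neighbours are C3 and C6. C6 and C8 share the ring's double bond, and each of them bears one methyl group. And C3, what does that carry? It is the one saturated carbon of the ring, with one hydrogen and a trimethylsilylmethyl group, whose methylene joins C3 to the silicon. With four different neighbours, C3 is a stereocentre, and it is drawn with one definite configuration.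

Which bonds change? The ring bond C1-C3 breaks. C1-C6 rises to a double bond. C8-C3 rises to a double bond. C6-C8 drops to a single bond. No bond forms between atoms that were apart in the reactant, and the bonds of the trimethylsilylmethyl group stay as drawn.

What stands on the right? An open chain, with the ring gone. C1 now bears just the oxygen and C6, as the ketene end of the chain. C6 bears its methyl group and a single bond to C8. C8 bears its methyl group and a double bond to C3. C3 is now a vinylic carbon with its hydrogen and the trimethylsilylmethyl group, which is drawn trans to C6 across that double bond.

The geometries come from B3LYP-D3(BJ)/def2-SVP; the barriers, electronic energies in the gas phase, count from the reactant at its lowest located minimum. From B3LYP-D3(BJ)/def2-SVP to B3LYP-D3(BJ)/def2-TZVP this step's barrier goes from 26.6 kcal/mol to 25.0 kcal/mol: by -1.6 kcal/mol. Its class, 578 steps computed alike, has a median of -1.3 kcal/mol for that change, with eight of ten from -2.1 kcal/mol to -0.7 kcal/mol: this step lies inside that span. For a next step of this class computed alike: add the class's median to the barrier at B3LYP-D3(BJ)/def2-SVP and allow for 0.8 kcal/mol: so near the sum came to the barrier at B3LYP-D3(BJ)/def2-TZVP in eight of ten or more of these steps. Tried on this step: 25.3 kcal/mol expected, 25.0 kcal/mol found at B3LYP-D3(BJ)/def2-TZVP: off by 0.3 kcal/mol, inside the allowance.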